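`CC/[CH:4]=[N+:8](\C)[CH2-:3].N#CC[C:7]#[CH:6]>>CC[C@H:4]1[N:8](C)[CH2:3][CH:6]=[C:7]1CC#N`

`C/[N+:8]([CH2-:3])=[CH:4]\[C:5](C)=O.N#CC[C:7]#[CH:6]>>C[N:8]1[CH2:3][CH:6]=[C:7](CC#N)[C@H:4]1[C:5](C)=O`

The two reactions shown share their class: either one, taken from left to right as drawn, is a 1,3-dipolar cycloaddition of an azomethine ylide to an alkyne.

One group separates the two reactions: where the ethyl member has an ethyl group on C4, the acetyl member has an acetyl group, attached through its carbonyl carbon C5. On the left-hand side of each reaction stand two molecules. One is the azomethine ylide, with C4 doubly bonded to N8, a positive formal charge on N8 and a negative formal charge on the methylene carbon C3. The other is the alkyne, common to both members, with a terminal carbon C6 and a cyanomethyl group on C7. On the right-hand side stands one neutral molecule with a ring of five atoms: N8, C3, C6, C7 and C4. Two new bonds, C4-C7 and C3-C6, close this ring in both members. C4-N8 drops to a single bond. C7-C6, a triple bond on the left-hand side, is a double bond on the right-hand side. No bond breaks as drawn. The changed group stands directly on C4 on both sides: on the left-hand side on a carbon of the double bond to N8, on the right-hand side on a ring carbon bonded to N8 and C7.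

For both members the reaction energy is taken between the separate, relaxed molecules of the two sides, right-hand side less left-hand side; which member has the lower, that is the more negative, reaction energy is said only for differences above 1.0 kcal/mol; what is compared throughout is the electronic reaction energy in the gas phase; the four numbers rest on the structures optimised at B3LYP-D3(BJ)/def2-SVP.

Taken at B3LYP/def2-SVP, the reaction energy is -86.9 kcal/mol in the ethyl member's case and -67.8 kcal/mol in the acetyl member's, so that the ethyl member lies 19.1 kcal/mol lower.

The ethyl member has a reaction energy of -94.9 kcal/mol at B3LYP-D3(BJ)/def2-SVP, the acetyl member one of -75.8 kcal/mol; the ethyl member's reaction energy is the lower of the two, by 19.1 kcal/mol.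

The difference, the acetyl member's reaction energy less the ethyl member's, is what a formal exchange would cost or give: the acetyl member's reaction forwards together with the ethyl member's backwards.

On going from B3LYP/def2-SVP to B3LYP-D3(BJ)/def2-SVP the reaction energy of the ethyl member shifts by -8.0 kcal/mol, the one of the acetyl member by -8.0 kcal/mol: the difference stays at +19.1 kcal/mol, the same to the tenth.

For this class the count runs over 545 pairs, which draw on 374 reactions: the median sizes are 7.2 kcal/mol for the shift of a reaction energy and 0.6 kcal/mol for the change of a difference; in eight pairs out of ten the change stays at 1.1 kcal/mol or less; ranking is possible at B3LYP/def2-SVP for 483 pairs: at B3LYP-D3(BJ)/def2-SVP the ranking comes out the same in 462, opposite in none, too close to call in 21; this pair was itself counted.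

For one more pair from the class, the difference at B3LYP-D3(BJ)/def2-SVP can be put equal to the one at B3LYP/def2-SVP, a rule that is off by 1.1 kcal/mol or less eight times out of ten; of the 483 ranked pairs the ranking survives in 462; for a single reaction energy the median shift is 7.2 kcal/mol, two times the difference's 0.6 kcal/mol or more; the 1.1 kcal/mol reflects how the differences scatter, not how accurate either level is.

In this pair the difference is the same to the tenth at both settings, within the rule's 1.1 kcal/mol; the ethyl member stays the lower member, at B3LYP/def2-SVP and at B3LYP-D3(BJ)/def2-SVP.

How often such an estimate holds was counted on some computed cases of the class; for further cases it may hold less often.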